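`CO[C:9]([O:1][CH2:6][C:8](NC(C)=O)=[CH2:7])=[CH2:4]`

I start with the ring. Six atoms carry all the change: O1, C9, C4, C7, C8, C6. In the reactant `CO[C:9]([O:1][CH2:6][C:8](NC(C)=O)=[CH2:7])=[CH2:4]` they form an open chain. O1 links C9 to C6. C9 holds a double bond to C4 and a methoxy group. C8 holds a double bond to C7 and the acetamide nitrogen.

Now I move the bonds. C4-C7 forms, joining the two methylene ends. O1-C6 breaks. C9-O1 rises to a double bond, and that gives the ester carbonyl. C4-C9 drops to a single bond. C6-C8 rises to a double bond. C8-C7 drops to a single bond. The product is `CO[C:9](=[O:1])[CH2:4][CH2:7][C:8](NC(C)=O)=[CH2:6]`. I check it: the acetamide group still stands on C8, the methoxy group still on C9. Good.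

At the saddle point the chain is closed up, and the reacting atoms form a ring of six atoms in a chair shape.

What is open? How high is the climb to that chair? And does one saddle point give one number, or does the number change with the method that evaluates the same geometries?

I need a convention here. From now on, energies are given in electronic energy at ωB97M-V/def2-TZVP//B3LYP-D3(BJ)/def2-SVP in the gas phase, unless something else is named, and a barrier is counted from the reactant at its lowest located minimum. For the climb, the calculation finds a barrier of 27.0 kcal/mol in electronic energy above the reactant at its lowest located minimum at ωB97M-V/def2-TZVP//B3LYP-D3(BJ)/def2-SVP in the gas phase.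

That is one reading. I keep the geometries fixed and swap the method. Side by side, the barrier in electronic energy above the reactant at its lowest located minimum in the gas phase, always with the saddle point and the minima on both sides as optimised at B3LYP-D3(BJ)/def2-SVP, comes to 22.7 kcal/mol at B3LYP-D3(BJ)/def2-SVP, 28.0 kcal/mol at M06-2X/def2-TZVP, 27.2 kcal/mol at ωB97X-D/def2-TZVP and 27.0 kcal/mol at ωB97M-V/def2-TZVP.

Next I take each shift against the method that made the geometries. For one functional, in electronic energy in the gas phase, the change from B3LYP-D3(BJ)/def2-SVP to M06-2X/def2-TZVP//B3LYP-D3(BJ)/def2-SVP raises the barrier, counted from the reactant at its lowest located minimum, by 5.3 kcal/mol. For the other, in electronic energy in the gas phase, the change from B3LYP-D3(BJ)/def2-SVP to ωB97X-D/def2-TZVP//B3LYP-D3(BJ)/def2-SVP raises the barrier, counted from the reactant at its lowest located minimum, by 4.5 kcal/mol.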